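`C[C:7]#[C:3]C.COc1ccc([S:5][OH:2])cc1`

Sulfur S5 carries a para-methoxyphenyl ring and the hydroxyl oxygen O2, which bears H2, and each alkyne carbon, C3 and C7, carries one methyl group: `C[C:7]#[C:3]C.COc1ccc([S:5][OH:2])cc1>>COc1ccc([S@@:5](/[C:3](C)=[CH:7]/C)=[O:2])cc1`. The alkyne is symmetric as drawn. On the product side C3 is bonded to S5, C7 bears the former H2, and O2 remains on sulfur as the oxygen of the sulfoxide. C7-H2 and C3-S5 form, and O2-H2 breaks. As drawn, from left to right, this step is a syn addition of a sulfenic acid to an alkyne over five centres, giving the vinyl sulfoxide.

From the structures one would expect sulfur to act as the nucleophilic end and the hydroxyl proton as the electrophilic end. The forecaster reasoned that the para-methoxyphenyl group should make sulfur a better nucleophile and should lower the barrier relative to an unsubstituted aryl group. The forecaster mistakenly judged that the two methyl groups would help the sulfur attack and would make the alkyne less electrophilic toward the proton, when in fact these donors make the alkyne less electrophilic toward sulfur and more nucleophilic toward the proton; it assumed that the supposed effects would cancel and that the alkyne would behave as a plain internal one. The forecaster reasoned that one pi bond of the alkyne and a weak oxygen-hydrogen bond would be exchanged for a strong carbon-sulfur bond, a vinyl carbon-hydrogen bond and a polar sulfur-oxygen double bond. It argued that an alkyne pi bond would be weaker than an alkene pi bond, so the addition should release clearly more energy than the corresponding addition to an alkene.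

The height of the barrier comes next. What follows is electronic energy at ωB97M-V/def2-TZVP on geometries from B3LYP-D3(BJ)/def2-SVP in the gas phase wherever nothing else is named, with each barrier counted from the separated molecules. For the addition as drawn, the calculation gives a barrier of 15.6 kcal/mol in electronic energy above the separated molecules at ωB97M-V/def2-TZVP//B3LYP-D3(BJ)/def2-SVP in the gas phase. The blind forecast of 21.0 kcal/mol for the barrier in electronic energy above the separated molecules at ωB97M-V/def2-TZVP//B3LYP-D3(BJ)/def2-SVP in the gas phase lies 5.4 kcal/mol over the calculated value.

What, then, is the starting point of the count? A second zero exists in the minimum at the reactant end of the path, where the two molecules lie together. That choice yields a barrier of 23.8 kcal/mol in electronic energy above the complex of the two partners at ωB97M-V/def2-TZVP//B3LYP-D3(BJ)/def2-SVP in the gas phase. The distance between the two zeros is available at the level of the geometries. Counted from the complex of the two partners the barrier in electronic energy at B3LYP-D3(BJ)/def2-SVP in the gas phase is 10.6 kcal/mol higher than counted from the separated molecules. The depth of the complex is no sharp number here: in a double-zeta basis close partners borrow each other's basis functions, and that lowers both the complex and the transition state by a few kcal/mol against the separated molecules.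

The next variable is the level of theory, with the structures left as they are. On the geometries optimised at B3LYP-D3(BJ)/def2-SVP, the saddle point's and those of the minima on both sides, the barrier in electronic energy above the separated molecules in the gas phase comes to 9.5 kcal/mol at B3LYP-D3(BJ)/def2-SVP, 17.1 kcal/mol at M06-2X/def2-TZVP, 15.5 kcal/mol at ωB97X-D/def2-TZVP and 15.6 kcal/mol at ωB97M-V/def2-TZVP. In electronic energy in the gas phase, the change from B3LYP-D3(BJ)/def2-SVP to M06-2X/def2-TZVP//B3LYP-D3(BJ)/def2-SVP raises the barrier, counted from the separated molecules, by 7.6 kcal/mol. Likewise, in electronic energy in the gas phase, the change from B3LYP-D3(BJ)/def2-SVP to ωB97X-D/def2-TZVP//B3LYP-D3(BJ)/def2-SVP raises the barrier, counted from the separated molecules, by 6.0 kcal/mol.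

The step leads to the vinyl sulfoxide `C/C=C(\C)[S@@](=O)c1ccc(OC)cc1`. The step shows a reaction energy of -19.3 kcal/mol in electronic energy between the minima at the two ends of the path at ωB97M-V/def2-TZVP//B3LYP-D3(BJ)/def2-SVP in the gas phase. The calculation also holds a reaction energy of -12.1 kcal/mol in electronic energy between the minima at the two ends of the path at B3LYP-D3(BJ)/def2-SVP in the gas phase. The step further carries a reaction energy of -27.6 kcal/mol in electronic energy between the separate, relaxed molecules of the two sides at ωB97M-V/def2-TZVP//B3LYP-D3(BJ)/def2-SVP in the gas phase. The blind forecast of -32.0 kcal/mol for the reaction energy in electronic energy between the separate, relaxed molecules of the two sides at ωB97M-V/def2-TZVP//B3LYP-D3(BJ)/def2-SVP in the gas phase lies 4.4 kcal/mol under the calculated value.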